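`F[C:8]([CH:2]=[CH2:6])=[CH2:1].C/[N:7]=[CH:3]/C1OCCO1`

Fluorine sits on C8, the inner diene carbon next to the methylene end C1, while the other end, C6, is a methylene joined to C2. In the imine, N7 carries a methyl group and C3 carries a five-membered cyclic acetal. The step as drawn is `F[C:8]([CH:2]=[CH2:6])=[CH2:1].C/[N:7]=[CH:3]/C1OCCO1>>C[N:7]1[CH2:1][C:8](F)=[CH:2][CH2:6][C@H:3]1C1OCCO1`. As drawn, from left to right, this step is a hetero-Diels-Alder reaction of a diene with a heterodienophile.

Two bonds form, C6-C3 and C1-N7, and they close a six-membered ring that holds N7. In that ring C2-C8 rises to a double bond. C6-C2 drops to a single bond, C8-C1 drops to a single bond, and C3-N7 drops to a single bond.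

From the structures alone, the forecaster reasoned that an imine with only a methyl group on nitrogen and an acetal on carbon would not be strongly activated. It expected such a neutral imine to be a sluggish two-atom partner compared with electron-poor alkenes. The forecaster also reasoned that the diene would have to be held in its less stable s-cis shape. The barrier was therefore expected to lie somewhat above that of a simple reaction of a diene with an alkene. The forecaster expected the overall reaction to be clearly downhill because two sigma bonds would replace two pi bonds. It reasoned that the gain should be smaller than in an all-carbon case, since the carbon-nitrogen pi bond should be relatively strong and the new carbon-nitrogen sigma bond should be only moderately so.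

For the height of the climb, the level is ωB97M-V/def2-TZVP//B3LYP-D3(BJ)/def2-SVP in the gas phase, the energies are given in electronic energy and a barrier is counted from the separated molecules, unless something else is named. The calculation gives a barrier of 23.1 kcal/mol at ωB97M-V/def2-TZVP//B3LYP-D3(BJ)/def2-SVP in the gas phase, in electronic energy, above the separated molecules. The blind forecast of 27.0 kcal/mol for the barrier in electronic energy above the separated molecules at ωB97M-V/def2-TZVP//B3LYP-D3(BJ)/def2-SVP in the gas phase turned out 3.9 kcal/mol too high.

The same saddle point can be read at other levels: one set of structures, the saddle point and the minima on both sides as optimised at B3LYP-D3(BJ)/def2-SVP, gives a barrier in electronic energy above the separated molecules in the gas phase of 14.8 kcal/mol at B3LYP-D3(BJ)/def2-SVP, 19.6 kcal/mol at M06-2X/6-311+G(d,p), 22.0 kcal/mol at M06-2X/def2-TZVP and 23.1 kcal/mol at ωB97M-V/def2-TZVP. Set against the level of the geometries, going from B3LYP-D3(BJ)/def2-SVP to M06-2X/6-311+G(d,p)//B3LYP-D3(BJ)/def2-SVP, in electronic energy in the gas phase, raises the barrier, counted from the separated molecules, by 4.8 kcal/mol. Likewise, going from B3LYP-D3(BJ)/def2-SVP to M06-2X/def2-TZVP//B3LYP-D3(BJ)/def2-SVP, in electronic energy in the gas phase, raises the barrier, counted from the separated molecules, by 7.2 kcal/mol.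

Continuum solvent models come last. In the first of them, going from the gas phase to a conductor-like polarizable continuum model of acetonitrile at B3LYP-D3(BJ)/def2-SVP, in electronic energy, raises the barrier, counted from the separated molecules, by 2.6 kcal/mol. Next, going from the gas phase to the SMD (solvation model based on density) continuum model of acetonitrile at B3LYP-D3(BJ)/def2-SVP, in electronic energy, raises the barrier, counted from the separated molecules, by 1.7 kcal/mol. Then, going from the gas phase to a conductor-like polarizable continuum model of toluene at B3LYP-D3(BJ)/def2-SVP, in electronic energy, raises the barrier, counted from the separated molecules, by 1.4 kcal/mol. Finally, going from the gas phase to the SMD (solvation model based on density) continuum model of toluene at B3LYP-D3(BJ)/def2-SVP, in electronic energy, moves the barrier, counted from the separated molecules, by 0.7 kcal/mol: the two values count as about the same.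

The step ends with a -30.5 kcal/mol reaction energy at ωB97M-V/def2-TZVP//B3LYP-D3(BJ)/def2-SVP in the gas phase, in electronic energy, between the minima at the two ends of the path. Beside it stands a -28.8 kcal/mol reaction energy at B3LYP-D3(BJ)/def2-SVP in the gas phase, in electronic energy, between the minima at the two ends of the path. The two sides also yield a -34.8 kcal/mol reaction energy at ωB97M-V/def2-TZVP//B3LYP-D3(BJ)/def2-SVP in the gas phase, in electronic energy, between the separate, relaxed molecules of the two sides. The blind forecast of -30.0 kcal/mol for the reaction energy in electronic energy between the separate, relaxed molecules of the two sides at ωB97M-V/def2-TZVP//B3LYP-D3(BJ)/def2-SVP in the gas phase turned out 4.8 kcal/mol too high.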